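Look at the azide `CS(=O)(=O)[N:7]=[N+:5]=[N-:8]` and the alkene `COC(=O)O[CH:3]=[CH2:1]`, and start with the bonds. N7 and N8 must each bond to one of the carbons C1 and C3, while C1-C3 drops to a single bond and N7-N5 drops to a single bond. No atom leaves either molecule. What sits where? N7 carries the methylsulfonyl group, N5 is the middle nitrogen and N8 is the terminal one. On the alkene, C3 carries the oxygen of the methyl carbonate group, and C1 is the methylene end.

You can see at once that the pairing is open. One way joins N7 to C1 and N8 to C3, and you can follow those labels through `CS(=O)(=O)[N:7]=[N+:5]=[N-:8].COC(=O)O[CH:3]=[CH2:1]>>COC(=O)O[C@@H:3]1[N:8]=[N:5][N:7](S(C)(=O)=O)[CH2:1]1`. This is the substituted carbon at terminal nitrogen path. The other way joins N7 to C3 and N8 to C1, as drawn in `CS(=O)(=O)[N:7]=[N+:5]=[N-:8].COC(=O)O[CH:3]=[CH2:1]>>COC(=O)O[C@H:3]1[N:7](S(C)(=O)=O)[N:5]=[N:8][CH2:1]1`. This is the substituted carbon at substituted nitrogen path. Each product holds a ring of five atoms, made of C1, C3, N5, N7 and N8. The difference is the nitrogen that ends up on C3.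

What do you need to ask? How long are the forming bonds at each transition state? Which of the two has come further on each path? How high is each barrier, counted from one common zero? Before you compare any progress, fix your measure. By bond order is meant the Wiberg bond order in the IAO basis, at B3LYP-D3(BJ)/def2-SVP.

Take N7 and N8 on their way to C1 and C3 respectively. The optimised structure has 2.12 Å for N7-C1 and 2.19 Å for N8-C3 at the transition state of the substituted carbon at terminal nitrogen path. Is one of these two bonds running ahead? N7-C1 and N8-C3 are about equally far along at the transition state of the substituted carbon at terminal nitrogen path.

Now swap the carbons, with N7 reaching for C3 and N8 reaching for C1. Here you meet 2.22 Å for N7-C3 and 2.00 Å for N8-C1 at the transition state of the substituted carbon at substituted nitrogen path. And the balance between this pair? At the transition state of the substituted carbon at substituted nitrogen path, N7-C3 is less advanced than N8-C1.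

How high are the two barriers, then? What follows is electronic energy at ωB97M-V/def2-TZVP on geometries from B3LYP-D3(BJ)/def2-SVP in the gas phase, with each barrier counted from the separated molecules, wherever nothing else is named. In the calculation, going from the substituted carbon at substituted nitrogen path to the substituted carbon at terminal nitrogen path raises the barrier in electronic energy above the separated molecules at ωB97M-V/def2-TZVP//B3LYP-D3(BJ)/def2-SVP in the gas phase by 5.1 kcal/mol, from 16.7 kcal/mol to 21.8 kcal/mol. As the verdict on these two barriers, the substituted carbon at substituted nitrogen path is favoured over the substituted carbon at terminal nitrogen path, of the paths computed.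

What sets the two transition states apart? Begin with where they stand along their paths: the transition state is early in both paths. And how much of the bond change has been made there? The calculation has it that the mean share of their change in bond order that the two forming bonds have made at the transition state of the substituted carbon at substituted nitrogen path, 37%, and that at the transition state of the substituted carbon at terminal nitrogen path, 34%, are about the same. How evenly do the two new bonds share the work? Here you find that the synchronicity at the transition state of the substituted carbon at substituted nitrogen path, 0.77, is smaller than that at the transition state of the substituted carbon at terminal nitrogen path, 1.00.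

Now turn to the two products, each taken as a relaxed molecule. Computed for the whole reaction, the reaction energy in electronic energy between the separate, relaxed molecules of the two sides at ωB97M-V/def2-TZVP//B3LYP-D3(BJ)/def2-SVP in the gas phase on the substituted carbon at terminal nitrogen path, -30.0 kcal/mol, is higher than that on the substituted carbon at substituted nitrogen path, -33.2 kcal/mol. You can set one further pair of barriers beside the gap you have already seen: the barrier in electronic energy above the separated molecules at B3LYP-D3(BJ)/def2-SVP in the gas phase on the substituted carbon at terminal nitrogen path, 13.9 kcal/mol, is higher than that on the substituted carbon at substituted nitrogen path, 7.3 kcal/mol.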